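In `N#CC[C:6]#[N+:3][N-:4][CH:8]=[CH2:5]>>N#CC[C:6]1=[N:3][N:4]=[CH:8][CH2:5]1`, C6 carries a cyanomethyl group and N4 carries a vinyl group made up of C8 and C5. As drawn, from left to right, this step is a 1,5-electrocyclisation of an N-vinyl nitrile imine. The reactant is an open chain with no ring. Read from the left, a cyano group ends the chain, and its carbon is joined to a methylene group, which is joined in turn to C6. The cyano group and this methylene group take no part in the bond changes as drawn. C6 bears no hydrogen and is tied to N3 by a triple bond. N3 carries the formal positive charge and has two neighbours, C6 and N4. N4 carries the formal negative charge and is bound to N3 and to C8. C8 bears one hydrogen and is tied by a double bond to C5, the methylene end of the vinyl group, which bears two hydrogens. The two formal charges stand on neighbouring atoms, and the molecule as a whole is neutral. C6 and C5 stand at the two ends of the five-atom sequence C6, N3, N4, C8, C5, and the reactant has no bond between them. One bond forms, C6-C5, and it joins these two ends, so a ring closes. C6-N3 drops to a double bond. C8-C5 drops to a single bond. N4-C8 rises to a double bond. No bond of the sequence breaks. The product is a five-membered ring of three carbon and two nitrogen atoms with no formal charge on any atom; C5 is now a ring methylene group between C6 and C8, and C6 still bears the cyanomethyl group. Counted from the reactant at its lowest located minimum; in this class one molecule passes through the saddle point; all at B3LYP-D3(BJ)/def2-SVP, geometries and harmonic frequencies too, as an ideal gas at 298.15 K and 1 atm. The Gibbs free energy of activation is the electronic barrier plus the changes in zero-point energy and thermal enthalpy, plus the entropy term, which is minus the temperature times the change in entropy. A correction of +0.3 kcal/mol leads from 17.8 kcal/mol in electronic energy to 18.1 kcal/mol in free energy. The entropy term alone comes to +1.6 kcal/mol: a single molecule keeps its translation and nearly all its rotation on the way to the saddle point. 99 reactions counted for the class: a median correction of +0.7 kcal/mol, four in five between -0.1 kcal/mol and +1.2 kcal/mol; here it lies inside that range. What to try on a further reaction of the class: add 0.7 kcal/mol, allow a margin of 0.8 kcal/mol; at least four cases in five stayed inside that. Here: 18.5 kcal/mol by the sum, 18.1 kcal/mol by the calculation: 0.4 kcal/mol apart, inside the margin.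

How often such an estimate holds was counted on some computed cases of the class; for further cases it may hold less often.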